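What sits on the reacting atoms in `Cl[C:3]([CH:6]=[C:2]=[O:4])=[O:10].COC(OC)[CH:8]=[O:9]>>COC(OC)[C@H:8]1[O:10][C:3](Cl)=[CH:6][C:2](=[O:4])[O:9]1`?

As drawn, from left to right, this step is a [4+2] cycloaddition of an alpha-oxoketene with a carbonyl compound to a 1,3-dioxin-4-one.

On the ketene `[O:4]=[C:2]=[CH:6][C:3](=[O:10])Cl`, C6 carries one hydrogen and links the ketene carbon C2 to C3, the carbon of an acid chloride group, which bears the chlorine and the carbonyl oxygen O10. On the aldehyde `COC([CH:8]=[O:9])OC`, dimethoxyacetaldehyde, the carbonyl carbon C8 carries one hydrogen and a carbon with two methoxy groups. What stands on the right-hand side? One molecule, `COC(OC)[C@@H]1OC(=O)C=C(Cl)O1`, a six-membered ring with two ring oxygens.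

Which bonds are new? O10-C8 forms, and C2-O9 forms, which makes two. Which bonds are gone? The drawing breaks no atom pair apart; three double bonds each lose one of their two bonds instead. C8-O9 drops to a single bond. O10-C3 drops to a single bond. C6-C2 drops to a single bond. Where is the new double bond? C3-C6 rises to a double bond. What has become of the three carbons? C8, an aldehyde carbon on the left, is an acetal carbon on the right. C2, a ketene carbon on the left, is the carbonyl carbon of a ring ester on the right. C3, an acid chloride carbon on the left, is a ring alkene carbon on the right.

The two reaction energies told here are taken between the separate, relaxed molecules of the two sides, as the product side's energy less the reactant side's; the class is one in which two molecules become one; everything here is at B3LYP-D3(BJ)/def2-SVP in the gas phase, the geometries and harmonic frequencies too. This step's reaction energy is -23.0 kcal/mol in electronic energy and -17.9 kcal/mol with zero-point energy: a correction of +5.1 kcal/mol. The correction is a change in zero-point energy, the energy that every vibration keeps even at absolute zero: two molecules end as one, so free motion has turned into further vibrations, and the product side holds more zero-point energy. Class aside, over 22,029 computed steps in which two molecules become one, none larger than 28 non-hydrogen atoms, the median of the corrections is +4.5 kcal/mol and four in five fall between +3.4 kcal/mol and +5.6 kcal/mol; so a step of no known class is estimated by its electronic reaction energy plus 4.5 kcal/mol, with 1.1 kcal/mol as the margin. That count is mostly of cycloadditions, though, and a whole class of any kind can lie outside its margin. Narrowed to this class (473 counted steps) the median correction is +5.1 kcal/mol and four in five fall between +4.4 kcal/mol and +6.4 kcal/mol; this step lies inside that range. To estimate the reaction energy with zero-point energy of a further step of this class, add 5.1 kcal/mol to its electronic reaction energy and allow 1.3 kcal/mol, as far as that range reaches from the median; it is the correction's spread that the margin measures: how accurate the reaction energy is at this level is another matter. For this step the count of molecules alone leads to -18.5 kcal/mol, the calculation to -17.9 kcal/mol: a gap of 0.6 kcal/mol, inside the count's margin of 1.1 kcal/mol. With the class's median, -23.0 kcal/mol plus 5.1 kcal/mol, the estimate for this step, -17.9 kcal/mol, meets the computed value to the tenth; the nearer estimate is the class's.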